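`CC(C)(C)O[C:10]1=[C:3](C#N)[C:6](=[O:9])[C:4](=[O:2])[O:5]1>>CC(C)(C)O[C:10]([C:3](C#N)=[C:6]=[O:9])=[O:5].[C-:4]#[O+:2]`

`CCC[C:10]1=[C:3](C#N)[C:6](=[O:9])[C:4](=[O:2])[O:5]1>>CCC[C:10]([C:3](C#N)=[C:6]=[O:9])=[O:5].[C-:4]#[O+:2]`

As drawn, from left to right, either reaction is a loss of carbon monoxide from a furan-2,3-dione to an alpha-oxoketene.

The ring is common to both reactions: in the tert-butoxy member and in the propyl member the reactant is a five-membered ring of four carbon atoms and one oxygen atom. Going round it, O5 is bonded to C4 and C10, C10 is doubly bonded to C3, C3 is bonded to C6, and C6 is bonded to C4. C3 bears the cyano group. C4 and C6 are carbonyl carbons, with O2 on C4 and O9 on C6. In both members two bonds break, O5-C4 and C4-C6, and C4 and O2 end up as carbon monoxide, with C4-O2 rising to a triple bond. In the remaining chain O5-C10 rises to a double bond, C3-C10 drops to a single bond, and C6-C3 rises to a double bond. The organic product is open-chain: C10 is now a carbonyl carbon, joined to C3, and C3, C6 and O9 form the ketene unit. One group differs between the members, the group on C10: a tert-butoxy group, attached through its oxygen, and a propyl group, attached through a carbon. C10 carries neither breaking bond; it is directly bonded to O5, one end of the breaking O5-C4 bond.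

The barriers are given in electronic energy, in the gas phase; one set of geometries, from B3LYP-D3(BJ)/def2-SVP, serves both levels; both members' barriers are counted from the reactant at its lowest located minimum; gaps of 1.0 kcal/mol or less are left uncalled. At B3LYP-D3(BJ)/def2-SVP one finds a barrier of 20.2 kcal/mol for the tert-butoxy member and of 28.5 kcal/mol for the propyl member; the tert-butoxy member's is the lower by 8.3 kcal/mol. For the tert-butoxy member the barrier at B3LYP-D3(BJ)/def2-TZVP is 17.2 kcal/mol, for the propyl member it is 24.6 kcal/mol, a gap of 7.4 kcal/mol with the tert-butoxy member as the lower. The change from B3LYP-D3(BJ)/def2-SVP to B3LYP-D3(BJ)/def2-TZVP moves the tert-butoxy member's barrier by -3.0 kcal/mol and the propyl member's by -3.9 kcal/mol; taken as the propyl member's barrier less the tert-butoxy member's, the gap is +8.3 kcal/mol at B3LYP-D3(BJ)/def2-SVP and +7.4 kcal/mol at B3LYP-D3(BJ)/def2-TZVP, a move of 0.9 kcal/mol. Among 365 counted pairs that 258 reactions of the class form, the median size of a barrier's move is 3.5 kcal/mol, that of a gap's move 0.2 kcal/mol; 0.7 kcal/mol or less is the move of eight gaps in ten; 208 of the pairs have a gap that is called at B3LYP-D3(BJ)/def2-SVP: at B3LYP-D3(BJ)/def2-TZVP the order is kept in 191 of these, turned round in none and too close to call in 17; the count takes in this pair too. Where a further pair of the class comes in, the gap at B3LYP-D3(BJ)/def2-TZVP is usually found within 0.7 kcal/mol of the gap at B3LYP-D3(BJ)/def2-SVP; a single barrier is another matter: its median move, 3.5 kcal/mol, is at least twice the gap's, 0.2 kcal/mol; what is counted is what the change of level does to a pair's gap, not the error of either level. For this pair the gap's move is 0.9 kcal/mol: beyond the 0.7 kcal/mol that covers eight cases of ten; and the order stands: the lower barrier is the tert-butoxy member's at B3LYP-D3(BJ)/def2-SVP and at B3LYP-D3(BJ)/def2-TZVP.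

How often such an estimate holds was counted on some computed cases of the class; for further cases it may hold less often.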